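Note to self on this one: the forecaster saw the structures, the bonds that change, the level, the medium and what was asked, and it saw no number of the calculation. The reaction it had in front of it: `COC(=O)C[C:5](=O)[O:1]/[CH:4]=[N:9]/C>>COC(=O)C[C:5](=O)[N:9](C)[CH:4]=[O:1]`. The step drawn here, read from left to right, is a Mumm rearrangement.

Reading the left side: N9 carries a methyl group and is doubly bonded to C4, and C4 carries one hydrogen. O1 joins C4 to C5, the carbonyl carbon of an acyl group. That acyl group continues through a methylene carbon to a methyl ester, which stays untouched on both sides. On the right, N9 is bonded to its methyl group, to C4 and to C5, and C4 is a formyl carbon. N9-C5 forms and O1-C5 breaks. C4-O1 rises to a double bond and C4-N9 drops to a single bond.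

The forecaster reasoned that the lone pair on N9 would be a reasonable nucleophile toward the nearby carbonyl at C5. It judged the acyl group on O1 to be activated because the leaving oxygen would end up in an amide carbonyl. The forecaster thought that the ester on the neighbouring carbon should pull electron density and that C5 should become somewhat more electrophilic. Against all this, it reasoned that the cyclic arrangement of O1, C4, N9 and C5 at the transition state would work against the shift. It argued that the nitrogen should attack C5 from a poor angle and that the planar imidate would have to distort. The forecaster assumed that no second molecule would relay the shift. It expected the good nucleophile and good leaving group to keep the barrier below that of a generic shift of this kind, and it guessed a single figure for that barrier. The forecaster reasoned that the energy released should push the transition state toward the reactant side, but that the cyclic arrangement would force both partial bonds to be fairly well developed. It pictured a central transition state, and it guessed a distance for each of N9-C5 and O1-C5.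

Now the energy. Unless something else is named, an energy here is an electronic energy at ωB97M-V/def2-TZVP on geometries from B3LYP-D3(BJ)/def2-SVP in the gas phase, and a barrier is counted from the reactant at its lowest located minimum. The calculation gives a barrier in electronic energy above the reactant at its lowest located minimum at ωB97M-V/def2-TZVP//B3LYP-D3(BJ)/def2-SVP in the gas phase that comes to 24.0 kcal/mol. The blind forecast of 28.0 kcal/mol for the barrier in electronic energy above the reactant at its lowest located minimum at ωB97M-V/def2-TZVP//B3LYP-D3(BJ)/def2-SVP in the gas phase came out 4.0 kcal/mol too high. For the whole step, the calculation has a reaction energy of -17.6 kcal/mol in electronic energy between the separate, relaxed molecules of the two sides at ωB97M-V/def2-TZVP//B3LYP-D3(BJ)/def2-SVP in the gas phase.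

The structure at the top of the climb has a single imaginary frequency of 388i cm-1. On the forming bond, the optimised structures have an N9-C5 distance of 1.41 Å at the product end of the path and an N9-C5 distance of 1.90 Å at the transition state. The forecast of 1.95 Å for N9-C5 came out 0.05 Å too long, which counts as a hit. The breaking bond runs from an O1-C5 distance of 1.39 Å at the reactant end of the path to an O1-C5 distance of 1.73 Å at the transition state. The forecast of 1.75 Å for O1-C5 came out 0.02 Å too long, which counts as a hit.

Next, the electronic side of the same structure. Charges are IAO charges and bond orders are Wiberg bond orders in the IAO basis, at B3LYP-D3(BJ)/def2-SVP. The two bonds in play carry an N9-C5 bond order of 0.43 at the transition state and an O1-C5 bond order of 0.51. Around C4 the optimised structure has a C4-O1 bond order of 1.29 and a C4-N9 bond order of 1.62. On the oxygen, the charges are O1 with a charge of -0.32 e at the reactant end of the path and O1 with a charge of -0.42 e at the transition state. The nitrogen pair is N9 with a charge of -0.30 e at the reactant end of the path and N9 with a charge of -0.25 e at the transition state. The carbonyl carbon has C5 with a charge of 0.54 e at the reactant end of the path and C5 with a charge of 0.50 e at the transition state. Of the stretching of the two forming and breaking bonds in the imaginary mode, N9-C5 makes up 41%, and of the stretching of the two forming and breaking bonds in the imaginary mode, O1-C5 makes up 59%.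

How far have the bonds come? N9-C5 has covered 39% of the way to its product bond order at the transition state, and O1-C5 has covered 48% of the way to its product bond order. On average the two forming and breaking bonds stand at 44% of their change in bond order. The blind forecast that the transition state would be central holds: this is a central transition state.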